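Take the labels in `CO[C@H]1CC(=O)C([C@H]2OC(=O)[C:4](=[CH2:8])[C@H]2CCC(C)=O)=C1C.C[CH:9]C>>CO[C@H]1CC(=O)C([C@H]2OC(=O)[C:4]([CH2:8][CH:9](C)C)[C@H]2CCC(C)=O)=C1C` and ask which bonds have to be made and broken. C8-C9 forms. Nothing drawn breaks outright, and C8-C4 becomes a single bond. What sits on these atoms? C8 is a methylene carbon with two hydrogens. C4 is bonded to the carbonyl carbon of an ester group and to a ring carbon that carries a side chain with a ketone group. C9, the radical centre of the isopropyl radical, bears two methyl groups and one hydrogen. The substrate holds two five-membered rings, and the ester group belongs to one of them. In the product, C4 is the radical centre. The change drawn is an addition of a carbon radical to the unsubstituted end of an alkene that bears a carbonyl group.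

Two things have to be known about the transition state. How close have C8 and C9 come, and how far has the double bond stretched? The saddle point has a C8-C9 separation of 2.38 Å in the transition state, with C8-C4 at 1.34 Å at the transition state. What scale do these lengths have to be read against? The reactant side shows C8-C4 measuring 1.32 Å at the start of the path. The other side of the step shows C8-C9 at 1.55 Å at the end of the path, along with C8-C4 at 1.48 Å at the end of the path.

That leaves the energy, and a sceptic wants its terms stated first: gas-phase free energy (Grimme's treatment of low modes, at 298 K and 1 atm) is meant, counted from the complex of the two partners. Coordinates and energies are those of a neural network potential, OrbMol v2. How high is the barrier to forming C8-C9? The addition has to clear a 4.2 kcal/mol barrier. And where does the step come out? It closes with a reaction energy of -25.8 kcal/mol, between the path's two minima. The barrier is counted from a single conformer and arrangement of the partners, and a lower one may exist. The potential imitates ωB97M-V/def2-TZVPD.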